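`CC[CH2:6][C:8](=O)[CH:1]=[N+:3]=[N-:5]`

Look at the carbonyl carbon C8 and at what it carries: an oxygen, the methylene carbon C6 with an ethyl group on it, and C1, which bears one hydrogen and the diazo group. So you have a ketone with a chain of three carbons on one side and a diazo carbon on the other. Here is the reaction as drawn: `CC[CH2:6][C:8](=O)[CH:1]=[N+:3]=[N-:5]>>CC[CH2:6][CH:1]=[C:8]=O.[N:3]#[N:5]`. As drawn, from left to right, this step is a Wolff rearrangement.

What stands on each side? On the left you see one molecule, a diazo ketone, with C1 double-bonded to N3, a positive formal charge on N3 and a negative formal charge on N5. On the right you see two molecules, a ketene and a nitrogen molecule.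

Which bonds have to change? Take the nitrogen end. C1-N3 breaks, and N3 and N5 leave as the nitrogen molecule. The left side draws N3-N5 as a double bond, and the right side draws it as a triple bond. Now look at C6. On the left it is bonded to C8, and on the right it is bonded to C1, so C6-C8 breaks and C6-C1 forms. C6 keeps its ethyl group and its two hydrogens. How many changes is that? Two bonds break, one forms, and two others change their order. The single bond C8-C1 rises to a double bond.

What is new in the ketene? C1 now bears C6 and its hydrogen, and C8 bears just C1 and the oxygen, with a double bond to each. Neither product carries a formal charge.

On geometries from B3LYP-D3(BJ)/def2-SVP throughout: electronic energies in the gas phase, with barriers from the reactant at its lowest located minimum. From B3LYP-D3(BJ)/def2-SVP to B3LYP-D3(BJ)/def2-TZVP this step's barrier goes from 44.1 kcal/mol to 38.1 kcal/mol: by -6.0 kcal/mol. In its class, 97 steps computed alike, the same change comes to -5.7 kcal/mol in the median and to between -6.3 kcal/mol and -4.9 kcal/mol in eight of ten: this step lies inside that span. What to allow for on a next step of this class computed alike: 0.8 kcal/mol around the barrier at B3LYP-D3(BJ)/def2-SVP with the class's median added, as in eight of ten or more of these steps. For this step too the sum came within the allowance: 38.4 kcal/mol, 0.3 kcal/mol from its barrier at B3LYP-D3(BJ)/def2-TZVP.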